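Notes to self on `C[CH:3]1O[CH2:2]1.[CH-:9]=[N+:5]=[CH2:7]>>C[CH:3]1O[CH2:2][CH2:7][N:5]=[CH:9]1`. Start from the drawing. `C[CH:3]1[CH2:2]O1` is a three-membered ring made of one oxygen and the carbons C3 and C2. C3 bears the methyl group and a hydrogen, C2 is a plain methylene, and both are bonded to the ring oxygen. The partner `[CH-:9]=[N+:5]=[CH2:7]` is a three-atom chain with N5 in the middle carrying the formal positive charge. C9 at one end carries the formal negative charge and a single hydrogen, and C7 at the other end is a methylene.

Now the bonds. C3-C9 forms and C2-C7 forms, while C3-C2 breaks. The oxygen keeps both of its carbon neighbours, so the chain is inserted between the two ring carbons, and `C[CH:3]1[CH:9]=[N:5][CH2:7][CH2:2]O1` is a six-membered ring with the oxygen on one side and N5 on the other. C7-N5 drops to a single bond, and the double bond left in the product ring joins N5 and C9.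

The saddle point and the minima on both sides were optimised at B3LYP-D3(BJ)/def2-SVP in the gas phase; the other levels are single points on those structures. What is open: how high is the barrier for cutting a carbon-carbon bond of the small ring, and by how much does the number differ from level to level?

Convention for these notes: barriers are counted from the separated molecules; unless something else is named they are given in electronic energy, in the gas phase, at B3LYP-D3(BJ)/def2-SVP. For the insertion, keeping the structures of the saddle point and of the minima on both sides as B3LYP-D3(BJ)/def2-SVP gave them, the barrier in electronic energy above the separated molecules in the gas phase is 48.4 kcal/mol at B3LYP-D3(BJ)/def2-SVP, 53.8 kcal/mol at B3LYP/def2-SVP and 53.3 kcal/mol at M06-2X/def2-TZVP.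

Next the shifts against the level of the geometries, in the same order of levels. Without the dispersion term in the level's name, going from B3LYP-D3(BJ)/def2-SVP to B3LYP/def2-SVP//B3LYP-D3(BJ)/def2-SVP, in electronic energy in the gas phase, raises the barrier, counted from the separated molecules, by 5.4 kcal/mol. For the remaining level, going from B3LYP-D3(BJ)/def2-SVP to M06-2X/def2-TZVP//B3LYP-D3(BJ)/def2-SVP, in electronic energy in the gas phase, raises the barrier, counted from the separated molecules, by 5.0 kcal/mol.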